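`C[C@@H:9]([CH:4]=[O:14])[C:15](=O)[NH2:8]>>C/[CH:9]=[CH:4]\[OH:14].O=[C:15]=[NH:8]` is the first reaction, `C[CH:1]1[CH:6]=[N:5][C:2](=O)[O:3][CH2:13]1>>C/[CH:1]=[CH:6]/[N:5]=[C:2]=O.[O:3]=[CH2:13]` is the second reaction. How close to each other do the barriers of the open-chain formyl amide's fragmentation into an enol plus isocyanic acid and of the six-membered heterocycle's cleavage into an alkenyl isocyanate plus formaldehyde lie, in electronic energy at one end of the series and in free energy at the other?

Start with the first reaction's reactant, `C[C@@H:9]([CH:4]=[O:14])[C:15](=O)[NH2:8]`. It is an open chain built around C9, a stereocentre carrying four different things: a methyl group, one hydrogen, the formyl group and the primary amide group. The formyl group is C4 with its double-bonded oxygen O14. The amide group is C15 with its own carbonyl oxygen, which bears no label, and the nitrogen N8. N8 carries two hydrogens, and H8 is the one that moves. Trace the chain H8, N8, C15, C9, C4, O14: its two ends are the amide hydrogen and the aldehyde oxygen, and at the saddle point these reacting atoms form a ring of six atoms. One bond forms: O14-H8 forms and puts the hydrogen on the former aldehyde oxygen. Two bonds break: N8-H8 breaks and C9-C15 breaks, and the carbon-carbon one divides the molecule in two. The other three bonds of the loop change their drawn order: C9-C4 rises to a double bond, C4-O14 drops to a single bond, C15-N8 rises to a double bond. The products are `C/[CH:9]=[CH:4]\[OH:14]`, an enol with a hydroxyl group on C4, and `O=[C:15]=[NH:8]`, isocyanic acid, in which C15 holds one double bond to N8 and one to its old carbonyl oxygen. New at the end: a hydroxyl group, a carbon-carbon double bond, a cumulated nitrogen-carbon-oxygen unit. Gone: the aldehyde, the amide and the stereocentre at C9.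

Now the second reaction's reactant, `C[CH:1]1[CH:6]=[N:5][C:2](=O)[O:3][CH2:13]1`. It is a ring of six atoms, two of them heteroatoms. Going round: C1, C6, N5, C2, O3, C13 and back to C1. C1 carries the methyl group and one hydrogen. C6 and N5 make an imine double bond. C2 is a carbonyl carbon with an unlabelled oxygen outside the ring, flanked by N5 on one side and the ring oxygen O3 on the other. C13 is a methylene group between O3 and C1. Every ring atom takes part, and at the saddle point the reacting atoms form a ring of six atoms. Two bonds break: C1-C13 breaks and C2-O3 breaks. The other four ring bonds change their drawn order: C1-C6 rises to a double bond, C6-N5 drops to a single bond, C2-N5 rises to a double bond, C13-O3 rises to a double bond. The products are `C/[CH:1]=[CH:6]/[N:5]=[C:2]=O`, an alkenyl isocyanate with the propenyl chain hung on N5, and `[O:3]=[CH2:13]`, formaldehyde, made of O3 and C13. All hydrogens stay on the carbons that held them in the reactant.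

Alike, read off the drawings: each reactant is one molecule that leaves as two fragments; each has two breaking bonds, one of them carbon-carbon; each ends with a methyl-bearing carbon-carbon double bond and a cumulated nitrogen-carbon-oxygen unit. Different: an open chain versus a ring; the cumulated unit leaves by itself in the first reaction and stays attached to the alkene in the second reaction, where the departing fragment is a carbonyl compound; a hydroxyl group appears in the first reaction alone.

Sorting the pair by what the drawings show: one or more of the bonds that form or break in the first reaction end at a hydrogen atom, in the second reaction none does; both start from one molecule and end as more than one.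

Each barrier is counted from the minimum at the reactant end of the path; all stand at ωB97M-V/def2-TZVP on geometries from B3LYP-D3(BJ)/def2-SVP in the gas phase. Zero-point and thermal terms come from a frequency calculation at B3LYP-D3(BJ)/def2-SVP, at 298.15 K. The barrier of the first reaction, kind by kind, in kcal/mol: 45.6 (electronic energy), 42.3 (with zero-point energy), 42.0 (enthalpy), 44.5 (free energy, harmonic, 1 atm), 43.3 (free energy, low modes after Grimme, 1 M). The second reaction's barrier in kcal/mol: electronic energy 46.3; with zero-point energy 43.1; enthalpy 43.6; free energy (harmonic, 1 atm) 42.5; free energy (low modes after Grimme, 1 M) 42.4. From 1 atm to 1 M neither free-energy barrier moves: in each reaction one species becomes one saddle point. Apart from the standard state, the last step moves the first reaction's barrier by about -1.2 and the second's by about 0.0 kcal/mol: the low modes' treatment after Grimme.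

For the amide fragmentation and the ring cleavage side by side, the calculation finds that zero-point energy shifts the first reaction's barrier by -3.3 and the second's by -3.2 kcal/mol: the two steps are about the same. Count the bonds to hydrogen off each reactant drawing, methyl, methine, formyl and amino hydrogens in the amide, methyl, methine, imine and methylene hydrogens in the ring, and set the counts beside the computed ones: the first reaction has seven modes above 2,500 cm-1 in the reactant and six at the saddle point; the second has seven and seven; in both the first count equals the number of bonds to hydrogen atoms. Where N8-H8 breaks and O14-H8 forms, the hydrogen is H8; in the computed split, the modes above 2,500 cm-1 move the first reaction's barrier by -4.8 and the second's by 0.0 kcal/mol: the first reaction's part is the lower by 4.8 kcal/mol; all other modes together move the first's by +1.5 and the second's by -3.2 kcal/mol. Across other pairs set up like the present one, in 78 of 100 pairs of this kind the zero-point step is the lower where a hydrogen is among the atoms whose bonds form or break; in this pair the two steps are about the same. Relatives of the amide fragmentation give a yardstick: among the 320 reactions from one molecule, where a hydrogen goes from nitrogen to oxygen, the zero-point step has a median of -3.6 and its first and last tenth at -4.7 and -2.2 kcal/mol: the first reaction's, -3.3 kcal/mol, lies between these two tenths. For the ring cleavage the yardstick is another family: the second reaction's zero-point step, -3.2 kcal/mol, lies between the first and the last tenth of the 117 reactions from one molecule with no hydrogen among the atoms whose bonds form or break, whose changing bonds close a ring of six: median -2.2, first and last tenth -3.9 and -0.5 kcal/mol. Back to the opening question on the enol-forming fragmentation and the formaldehyde-releasing ring cleavage: the two barriers lie within 1.0 kcal/mol of each other at both ends of the series, in electronic energy and in free energy (low modes after Grimme, 1 M).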